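`[NH:1]=[CH2:7].N#C[C:9](=O)[OH:3]`

N1-C9 and C7-O3 have to be made, C9-O3 has to be broken, and C7-N1 drops to a single bond in `[NH:1]=[CH2:7].N#C[C:9](=O)[OH:3]>>N#C[C:9](=O)[NH:1][CH2:7][OH:3]`. That makes two bonds formed and one broken in a single reaction step, with a fourth bond changing its order.

Take the partners one at a time. In `[CH2:7]=[NH:1]`, N1 carries one hydrogen and is doubly bonded to C7, which carries two hydrogens. In `N#C[C:9](=O)[OH:3]`, C9 stands at the centre: it bears the cyano group, a doubly bonded oxygen and the hydroxyl oxygen O3.

The drawn product, `N#C[C:9](=O)[NH:1][CH2:7][OH:3]`, tells where each atom has to go. N1 now stands between C9 and C7 and still bears its hydrogen. O3 stands on C7 and still bears its hydrogen. The hydroxyl group has thus changed carbon, and N1 has taken its place on C9. The cyano group is drawn the same on both sides, and so is the doubly bonded oxygen on C9. At the transition state the reacting atoms form a ring of four atoms: N1, C7, O3 and C9.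

Three questions stand open. Where on the path does the transition state lie? How high is the barrier? And do the bonds change together or one after the other?

For what comes now, energies are given in electronic energy at B3LYP-D3(BJ)/def2-SVP in the gas phase, unless something else is named, and a barrier is counted from the complex of the two partners. Also, the bond orders are of Wiberg's kind, in the IAO basis and the charges are IAO charges. Three atom pairs are the ones to watch on the path: N1 with C9, C7 with O3, and C9 with O3. At 26% of the stretch of the path in which the bonds change the electronic energy at B3LYP-D3(BJ)/def2-SVP in the gas phase is 30.8 kcal/mol above the complex of the two partners, with N1-C9 at 1.85 Å (bond order 0.39), C7-O3 at 2.42 Å (0.02), C9-O3 at 1.45 Å (0.86).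

The next place to look is the top of the path, where the ring of four atoms stands. Where does it lie? The transition state lies at 52% of the stretch of the path in which the bonds change, and judged by how far the bond changes have come, the transition state is central.

How high is the barrier at this saddle point? The calculation finds a barrier in electronic energy above the complex of the two partners at B3LYP-D3(BJ)/def2-SVP in the gas phase that comes to 49.4 kcal/mol. Beside it stands a barrier in electronic energy above the complex of the two partners at ωB97M-V/def2-TZVP//B3LYP-D3(BJ)/def2-SVP in the gas phase that comes to 49.8 kcal/mol.

With the height settled, the remaining question concerns the bonds among themselves, and the drawn structures show only the two ends. Do they change together or one after the other? Along the path the bonds change in one stage. Each of the three bonds has its own mark on the stretch: N1-C9 is half changed at 44% of the stretch of the path in which the bonds change, C7-O3 is half changed at 58% of that stretch, and C9-O3 is half changed at 49% of that stretch.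

Which of the two new bonds has come further at the transition state? N1-C9 is further along than C7-O3 at the transition state.

What remains is the other side of the saddle point, where the same three atom pairs are again the ones to look at. At 75% of the stretch of the path in which the bonds change the electronic energy at B3LYP-D3(BJ)/def2-SVP in the gas phase is 22.3 kcal/mol above the complex of the two partners, with N1-C9 at 1.46 Å (bond order 0.96), C7-O3 at 1.63 Å (0.83), C9-O3 at 2.04 Å (0.15). The point at 75% of that stretch is not the path's end: its energy stands 41.6 kcal/mol above the minimum at the product end of the path. The step has a reaction energy in electronic energy between the minima at the two ends of the path at B3LYP-D3(BJ)/def2-SVP in the gas phase that comes to -19.3 kcal/mol.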